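`CC[N+:4]([B-:6](C)(C)[CH2:2][CH:8]=[CH2:5])=[CH2:7]`

A: Start with the drawn reactant. Boron B6 carries two methyl groups and an allyl chain through C2, and it is bonded to N4, which bears an ethyl group and a double bond to the methylene carbon C7. The formal charges are minus on B6 and plus on N4.

B: Write the step out.

A: `CC[N+:4]([B-:6](C)(C)[CH2:2][CH:8]=[CH2:5])=[CH2:7]>>CC[N:4]([B:6](C)C)[CH2:7][CH2:5][CH:8]=[CH2:2]`

B: What class is that?

A: As drawn, from left to right, this step is a transfer of the allyl group from boron to the imine carbon within the adduct of an allylborane with an imine, over a ring of six, giving an aminoborane.

B: Which bonds change?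

A: C5-C7 forms and C2-B6 breaks. C8-C2 rises to a double bond, while C5-C8 and N4-C7 each drop to a single bond. At the saddle point the reacting atoms form a boat ring of six.

B: What would one expect of the energy released?

A: The forecaster reasoned that the charge separation would vanish. It expected a strong carbon-carbon bond to replace a weaker carbon-boron bond. It thought the freed boron would gain donation from the nitrogen lone pair, and it concluded that the step would run strongly downhill.

B: And the height of the climb?

A: The forecaster judged the iminium carbon to be a reactive electrophile held in place. It expected the alkene end to be polarised by the anionic boron. It assumed a low intrinsic barrier, and it reasoned that the boat arrangement would add to it.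

B: Now the calculation.

A: For the energies, unless something else is named, an energy here is an electronic energy at ωB97M-V/def2-TZVP on geometries from B3LYP-D3(BJ)/def2-SVP in the gas phase, and a barrier is counted from the minimum at the reactant end of the path. The calculation finds a barrier of 13.0 kcal/mol in electronic energy above the minimum at the reactant end of the path at ωB97M-V/def2-TZVP//B3LYP-D3(BJ)/def2-SVP in the gas phase. On the height of the climb, the blind forecast of 16.0 kcal/mol for the barrier in electronic energy above the minimum at the reactant end of the path at ωB97M-V/def2-TZVP//B3LYP-D3(BJ)/def2-SVP in the gas phase lies 3.0 kcal/mol over the calculated value.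

B: What comes with zero-point energy?

A: The step then has a barrier of 12.9 kcal/mol in electronic energy with zero-point energy above the minimum at the reactant end of the path at ωB97M-V/def2-TZVP//B3LYP-D3(BJ)/def2-SVP in the gas phase. Next comes a barrier of 12.4 kcal/mol in enthalpy above the minimum at the reactant end of the path at ωB97M-V/def2-TZVP//B3LYP-D3(BJ)/def2-SVP in the gas phase.

B: And free energy?

A: The harmonic treatment yields a barrier of 14.1 kcal/mol in free energy (harmonic, 1 atm) above the minimum at the reactant end of the path at ωB97M-V/def2-TZVP//B3LYP-D3(BJ)/def2-SVP in the gas phase.

B: What does the treatment of low modes after Grimme do?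

A: Each vibration's entropy is placed between that of a harmonic oscillator and that of a free rotor, and the softer the vibration, the closer to the rotor, while zero-point energy and enthalpy stay harmonic. On that footing the step has a barrier of 13.6 kcal/mol in free energy (low modes after Grimme, 1 atm) above the minimum at the reactant end of the path at ωB97M-V/def2-TZVP//B3LYP-D3(BJ)/def2-SVP in the gas phase.

B: And the standard state?

A: Changing it, the harmonic treatment yields a barrier of 14.1 kcal/mol in free energy (harmonic, 1 M) above the minimum at the reactant end of the path at ωB97M-V/def2-TZVP//B3LYP-D3(BJ)/def2-SVP in the gas phase. The Grimme treatment there yields a barrier of 13.6 kcal/mol in free energy (low modes after Grimme, 1 M) above the minimum at the reactant end of the path at ωB97M-V/def2-TZVP//B3LYP-D3(BJ)/def2-SVP in the gas phase.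

B: Now vary the level of theory.

A: Keeping the structures of the saddle point and of the minima on both sides as B3LYP-D3(BJ)/def2-SVP gave them, the barrier in electronic energy above the minimum at the reactant end of the path in the gas phase is 8.1 kcal/mol at B3LYP-D3(BJ)/def2-SVP, 8.0 kcal/mol at B3LYP-D3(BJ)/6-31G(d), 11.9 kcal/mol at M06-2X/def2-TZVP, 12.9 kcal/mol at ωB97X-D/def2-TZVP and 13.0 kcal/mol at ωB97M-V/def2-TZVP.

B: Each one against the level of the geometry?

A: Taking them in turn, set against B3LYP-D3(BJ)/def2-SVP, B3LYP-D3(BJ)/6-31G(d)//B3LYP-D3(BJ)/def2-SVP moves the barrier, counted from the minimum at the reactant end of the path, by 0.1 kcal/mol, which counts as about the same, both in electronic energy in the gas phase. Then, set against B3LYP-D3(BJ)/def2-SVP, M06-2X/def2-TZVP//B3LYP-D3(BJ)/def2-SVP raises the barrier, counted from the minimum at the reactant end of the path, by 3.8 kcal/mol, both in electronic energy in the gas phase. Finally, set against B3LYP-D3(BJ)/def2-SVP, ωB97X-D/def2-TZVP//B3LYP-D3(BJ)/def2-SVP raises the barrier, counted from the minimum at the reactant end of the path, by 4.8 kcal/mol, both in electronic energy in the gas phase.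

B: What do the continuum models do?

A: For acetonitrile, going from the gas phase to a conductor-like polarizable continuum model of acetonitrile at B3LYP-D3(BJ)/def2-SVP, in electronic energy, raises the barrier, counted from the minimum at the reactant end of the path, by 2.9 kcal/mol, and going from the gas phase to the SMD (solvation model based on density) continuum model of acetonitrile at B3LYP-D3(BJ)/def2-SVP, in electronic energy, raises the barrier, counted from the minimum at the reactant end of the path, by 3.1 kcal/mol. For toluene, going from the gas phase to a conductor-like polarizable continuum model of toluene at B3LYP-D3(BJ)/def2-SVP, in electronic energy, raises the barrier, counted from the minimum at the reactant end of the path, by 1.5 kcal/mol, and going from the gas phase to the SMD (solvation model based on density) continuum model of toluene at B3LYP-D3(BJ)/def2-SVP, in electronic energy, raises the barrier, counted from the minimum at the reactant end of the path, by 1.4 kcal/mol.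

B: Where does the step lead?

A: The calculation gives a reaction energy in electronic energy between the minima at the two ends of the path at B3LYP-D3(BJ)/def2-SVP in the gas phase that comes to -29.2 kcal/mol. The step shows a reaction energy in electronic energy between the minima at the two ends of the path at ωB97M-V/def2-TZVP//B3LYP-D3(BJ)/def2-SVP in the gas phase that comes to -28.5 kcal/mol. The blind forecast of -38.0 kcal/mol for the reaction energy in electronic energy between the minima at the two ends of the path at ωB97M-V/def2-TZVP//B3LYP-D3(BJ)/def2-SVP in the gas phase lies 9.5 kcal/mol under the calculated value.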